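What sits at the reacting atoms of this bicyclic molecule, and which bonds are gone once it has given up its nitrogen?

Look at the groups on and next to the reacting atoms in the reaction as drawn: `CC(C)[C@@H]1[C@@H](C)[C@@H:3]2[CH:2]=[N:5][C@@:8]1(C)[N:4]=[N:7]2>>CC(C)[C@@H]1[C@@H](C)[CH:3]=[CH:2][N:5]=[C:8]1C.[N:7]#[N:4]`. As drawn, from left to right, this step is a retro-Diels-Alder loss of dinitrogen from the bicyclic adduct of an azine and an alkene.

C8 carries a methyl group, and the ring carbon next to it carries an isopropyl group. C3 carries a hydrogen, and the ring carbon next to it carries a methyl group; those two substituted ring carbons are bonded to each other. C2 carries a hydrogen. The left side is one molecule, `CC(C)[C@@H]1[C@@H](C)[C@@H:3]2[CH:2]=[N:5][C@@:8]1(C)[N:4]=[N:7]2`. C3 and C8 are its bridgeheads, joined by three bridges of two atoms each: N4 and N7 in a double bond, C2 and N5 in a double bond, and the two substituted carbons. On the right stand two molecules. One is dinitrogen, `[N:7]#[N:4]`, made of N4 and N7. The other is `C[C:8]1=[N:5][CH:2]=[CH:3][C@H](C)[C@H]1C(C)C`, a six-membered ring holding one nitrogen. Two bonds are gone: C8-N4 breaks and N7-C3 breaks. N4-N7 rises to a triple bond. C2-N5 drops to a single bond, C8-N5 rises to a double bond and C3-C2 rises to a double bond. No pair of atoms unbonded on the left is bonded on the right.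

All energies are electronic energies in the gas phase; the geometries come from B3LYP-D3(BJ)/def2-SVP and stay the same at both levels; a reaction energy is the difference between the separate, relaxed molecules of the two sides. For this step the calculation gives a reaction energy of -30.8 kcal/mol at B3LYP-D3(BJ)/def2-SVP and of -37.4 kcal/mol at B3LYP-D3(BJ)/def2-TZVP; that is a shift of -6.6 kcal/mol. Among the 538 steps counted for this class, the same change of level shifts the reaction energy by -5.9 kcal/mol in the median, by -6.4 kcal/mol to -5.3 kcal/mol in eight of ten; this step is among those counted and lies under that span. Given a further step of the class, take 5.9 kcal/mol off its reaction energy at B3LYP-D3(BJ)/def2-SVP to estimate the one at B3LYP-D3(BJ)/def2-TZVP; 0.6 kcal/mol is the margin, that span's farthest reach from its median; that margin is on the change of level alone. Applied to this step, the rule turns -30.8 kcal/mol into -36.7 kcal/mol (less 5.9 kcal/mol), where B3LYP-D3(BJ)/def2-TZVP gives -37.4 kcal/mol; the difference, 0.7 kcal/mol, is outside the margin.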